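Read off the drawn structures, one reacting carbon bears a chlorine atom and its neighbour bears an aryl ring, and a single bond joins the two carbons. The reaction as drawn is `Clc1cccc([CH2:8][C:4]Cl)c1>>Clc1cccc(/[CH:8]=[CH:4]/Cl)c1`. The step drawn here, read from left to right, is a 1,2-shift of hydrogen in a singlet carbene.

In the reactant `Cl[C:4][CH2:8]c1cccc(Cl)c1`, C4 is the carbene centre: it has two bonds, one to chlorine and one to C8, and it carries no hydrogen. C8 is a methylene carbon with four bonds, to H8, to a second hydrogen, to C4 and to a carbon of the ring. The ring is a six-membered benzene ring with two substituents in a meta relationship, the side chain and a second chlorine atom, and one ring carbon lies between their points of attachment. That ring chlorine is attached to neither reacting atom; the ring carbon that bears it lies three bonds from C8. Neither species carries a formal charge, and the two are isomers with the same atoms. C4 and C8 are adjacent, so H8 passes across one carbon-carbon bond: the H8-C8 bond breaks, the H8-C4 bond forms, and C8-C4 rises to a double bond. The second hydrogen stays on C8, and the ring bonds and both carbon-chlorine bonds are the same on both sides as drawn. The product is the alkene `Cl/[CH:4]=[CH:8]/c1cccc(Cl)c1`, with a new double bond that has C8 bearing one hydrogen and the ring, C4 bearing the former H8 and chlorine, and the ring and that chlorine drawn trans.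

Barriers from the reactant at its lowest located minimum, in electronic energy, in the gas phase, on geometries optimised at B3LYP-D3(BJ)/def2-SVP. At B3LYP-D3(BJ)/def2-SVP this step's barrier is 8.9 kcal/mol, at B3LYP-D3(BJ)/def2-TZVP 9.4 kcal/mol: a move by +0.5 kcal/mol. That move has a median of +1.0 kcal/mol in its class (117 steps computed alike) and runs from +0.3 kcal/mol to +1.8 kcal/mol in eight of ten: this step lies inside that span. Add the class's median to a barrier at B3LYP-D3(BJ)/def2-SVP: in eight of ten or more of these steps the sum lay within 0.8 kcal/mol of the barrier at B3LYP-D3(BJ)/def2-TZVP; on a next step of the class allow for as much. For this step the sum is 9.9 kcal/mol and the barrier at B3LYP-D3(BJ)/def2-TZVP 9.4 kcal/mol: 0.5 kcal/mol apart, within the allowance; taken as it is, the barrier at B3LYP-D3(BJ)/def2-SVP misses that at B3LYP-D3(BJ)/def2-TZVP by 0.5 kcal/mol; this step is one of the 117 steps counted.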